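Let us begin with what the forecaster had in hand, and what it lacked. It had the two structures, the list of bonds that change, the method and the question. It had no energy, no distance and no bond order from any calculation. You are in the same position for the next few minutes, so look at the reactant with me: `C[Si](C)(C)[C@H:9]([O:2][CH:6]=[CH2:8])[CH:7]=[CH2:1]`.

What do you see? An oxygen atom, O2, sits between two unsaturated arms. On one side it is bonded to C6, which is doubly bonded to C8. On the other side it is bonded to C9, and C9 is joined to C7, which is doubly bonded to C1. C9 also bears the trimethylsilyl group. Now look at the product: `C[Si](C)(C)/[CH:9]=[CH:7]/[CH2:1][CH2:8][CH:6]=[O:2]`. The two chain ends have been joined: C8-C1 forms. The link between oxygen and the silyl-bearing carbon is gone: O2-C9 breaks. C6-O2 rises to a double bond, and you read an aldehyde at that end. C9-C7 rises to a double bond as well. C8-C6 drops to a single bond, and C7-C1 drops to a single bond. Count the atoms involved and you find six, so the reacting atoms can close a ring of six at the transition state, and its shape is a chair.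

How did the forecaster go on from there? The forecaster reasoned that the group which matters is the trimethylsilyl group on C9, the carbon that parts from oxygen. It thought that silicon would stabilise developing positive character on that carbon, and that it would also support the allyl-type character growing next to it. The forecaster concluded that the breaking of the carbon-oxygen bond should be made easier, so it expected a barrier somewhat below that of the unsubstituted parent ether.

And the geometry? The forecaster pictured a transition state of dissociative character, since it thought the breaking bond was stabilised. It expected the carbon-oxygen bond to be clearly stretched while the new carbon-carbon bond would still be long. The forecaster also reasoned that the reaction should release a good deal of energy, since it thought a carbonyl group and a silyl-substituted alkene would be gained. It therefore expected the saddle point to lie early on the path.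

Now to the calculation, geometry before energy. The saddle point shows lengths of 2.47 Å for C8-C1 and 1.96 Å for O2-C9 at the transition state. To place these, you need the end points: the calculation gives O2-C9 measuring 1.44 Å at the reactant end of the path, and C8-C1 measuring 1.54 Å at the product end of the path.

How far has each bond changed? A word on definitions is needed here: the charges are IAO charges and the bond orders are of Wiberg's kind, in the IAO basis, at B3LYP-D3(BJ)/def2-SVP. With that settled, O2-C9 has covered 54% of the way to its product bond order at the transition state, while C8-C1 has covered 26% of the way to its product bond order. As for the sequence, along the path C8-C1 lags behind O2-C9, and the path has a single stage. The calculation also gives a synchronicity of 0.65 at the transition state.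

What about the oxygen atom itself? The calculation puts -0.34 e on O2 at the reactant end of the path and -0.43 e on O2 at the transition state.

Now you may ask how high the climb is. The convention comes before the number: the level is ωB97M-V/def2-TZVP//B3LYP-D3(BJ)/def2-SVP in the gas phase and the energies are given in electronic energy, unless something else is named; a barrier is counted from the reactant at its lowest located minimum. The calculation gives a barrier of 29.5 kcal/mol in electronic energy above the reactant at its lowest located minimum at ωB97M-V/def2-TZVP//B3LYP-D3(BJ)/def2-SVP in the gas phase. For the whole step it gives a reaction energy of -19.7 kcal/mol in electronic energy between the separate, relaxed molecules of the two sides at ωB97M-V/def2-TZVP//B3LYP-D3(BJ)/def2-SVP in the gas phase.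

That leaves the guesses, one at a time. On the breaking bond: the blind forecast of 1.95 Å for O2-C9 at the transition state came out 0.01 Å too short, which counts as a hit. On the forming bond: the forecast of 2.25 Å for C8-C1 came out 0.22 Å too short. On where the saddle point stands along the path: the blind forecast that the transition state would be early holds: the saddle point is early. On the height of the climb: the blind forecast of 24.0 kcal/mol for the barrier in electronic energy above the reactant at its lowest located minimum at ωB97M-V/def2-TZVP//B3LYP-D3(BJ)/def2-SVP in the gas phase came out 5.5 kcal/mol too low.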